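A: Look at the two rings as drawn, `CCC[C:9]1=[C:7](C#N)[C:1](=[O:6])[C:8](=[O:2])[O:3]1` and `N#C[C:7]1=[C:9](Cl)[O:3][C:8](=[O:2])[C:1]1=[O:6]`. Each is a five-membered ring of C1, C7, C9, O3 and C8. C1 and C8 each carry a carbonyl oxygen, O6 and O2, and C7 carries a cyano group. C9 carries a propyl group in the propyl member and a chlorine in the chloro member.

B: And what has to happen to these rings?

A: The step as drawn is `CCC[C:9]1=[C:7](C#N)[C:1](=[O:6])[C:8](=[O:2])[O:3]1>>CCC[C:9]([C:7](C#N)=[C:1]=[O:6])=[O:3].[C-:8]#[O+:2]`, and the chloro member changes the same bonds. O3-C8 breaks and C8-C1 breaks. C8 departs with O2 as carbon monoxide, and an open chain remains, with a ketene at C1 and a carbonyl group at C9.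

B: Where does the varied group sit relative to those two bonds?

A: On C9, an atom that belongs to neither breaking bond. C9 is bonded to O3, and O3 is one end of O3-C8. C7 stands between C9 and C1.

B: What did the blind forecast expect from the structures alone?

A: The forecaster pictured the lone pair on O3 pushing into C9 as O3-C8 stretched. It thought C9 would take on positive character at the saddle point. The forecaster reasoned that a propyl group would stabilize that centre by inductive donation. It reasoned that a chlorine would withdraw density and raise the cost of that character. The forecaster expected the propyl member to have the lower barrier, and it guessed the size of the gap. Barriers are counted from the reactant at its lowest located minimum; unless something else is named they are given in electronic energy, in the gas phase, at ωB97M-V/def2-TZVP//B3LYP-D3(BJ)/def2-SVP. The blind forecast that the propyl member would have the lower barrier does not hold: the barrier in electronic energy above the reactant at its lowest located minimum at ωB97M-V/def2-TZVP//B3LYP-D3(BJ)/def2-SVP in the gas phase for the chloro member, 18.5 kcal/mol, is lower than that for the propyl member, 27.0 kcal/mol. As to the size of the gap, the blind forecast of 2.5 kcal/mol for the gap by which the propyl member would lie below the other, both barriers taken in electronic energy above the reactant at its lowest located minimum at ωB97M-V/def2-TZVP//B3LYP-D3(BJ)/def2-SVP in the gas phase, came out 11.0 kcal/mol too large.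

B: And the two barriers set side by side?

A: In the calculation, the barrier in electronic energy above the reactant at its lowest located minimum at ωB97M-V/def2-TZVP//B3LYP-D3(BJ)/def2-SVP in the gas phase of the chloro member lies 8.5 kcal/mol below that of the propyl member.

B: Now the transition states. Take O3-C8, the breaking bond at the atom next to C9.

A: By bond order is meant the Wiberg bond order in the IAO basis, by charge the IAO charge, at B3LYP-D3(BJ)/def2-SVP. For that bond, O3-C8 at the transition state of the propyl member, 2.18 Å, and that bond at the transition state of the chloro member, 2.20 Å, are about the same.

B: And C8-C1?

A: There, C8-C1 at the transition state of the propyl member, 2.18 Å, is longer than that bond at the transition state of the chloro member, 2.00 Å. Within the chloro member, O3-C8 is further along than C8-C1 at the transition state of the chloro member. Placed on the path, the transition state is late in both members.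

B: Where does the step end?

A: The reaction energy in electronic energy between the separate, relaxed molecules of the two sides at ωB97M-V/def2-TZVP//B3LYP-D3(BJ)/def2-SVP in the gas phase for the chloro member, 5.0 kcal/mol, is lower than that for the propyl member, 15.4 kcal/mol.

B: And the charges on the reacting atoms at the saddle point?

A: At O3 the propyl member shows -0.39 e on O3 at the transition state of the propyl member, and the chloro member shows -0.37 e on O3 at the transition state of the chloro member. At C1 the propyl member shows 0.46 e on C1 at the transition state of the propyl member, and the chloro member shows 0.44 e on C1 at the transition state of the chloro member. At C8, the charge on C8 at the transition state of the propyl member, 0.25 e, is more negative than that at the transition state of the chloro member, 0.32 e.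

B: Does the charge on C8 go along with the barrier in this pair?

A: In this pair the lower barrier in electronic energy above the reactant at its lowest located minimum at ωB97M-V/def2-TZVP//B3LYP-D3(BJ)/def2-SVP in the gas phase goes with the more positive charge on C8 at the transition state.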